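`C=C[N:9]=[N+:1]=[N-:7].Fc1ccccc1[C:4]#[CH:8]`

Bonds to account for, by label: N9-C8 and N7-C4, in `C=C[N:9]=[N+:1]=[N-:7].Fc1ccccc1[C:4]#[CH:8]>>C=C[n:9]1[n:1][n:7][c:4](-c2ccccc2F)[cH:8]1`. As drawn, from left to right, this step is a 1,3-dipolar cycloaddition of an azide to an alkyne.

The azide is `C=C[N:9]=[N+:1]=[N-:7]`, a chain of three nitrogens, N9, N1 and N7, with a vinyl group on N9. It is drawn with double bonds from N9 to N1 and from N1 to N7, a formal plus charge on N1 and a formal minus charge on N7. The alkyne is `[CH:8]#[C:4]c1ccccc1F`. C8 is its end carbon and carries one hydrogen; C4 carries a benzene ring, with the fluorine on the ring carbon adjacent to the one joined to C4. The product is `C=C[n:9]1[cH:8][c:4](-c2ccccc2F)[n:7][n:1]1`, a triazole drawn with no formal charges. N9-C8 forms between the vinyl-bearing nitrogen and the end carbon of the alkyne. N7-C4 forms between the negatively charged end of the azide and the aryl-bearing carbon. The five-membered ring runs N9, N1, N7, C4, C8, and the triple bond C8-C4 of the alkyne is one of its ring bonds. In that ring, C8 stands between the vinyl-bearing N9 and the aryl-bearing C4.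

Nothing was optimised in a solvent model: the gas-phase geometries are kept, and the energy in such a model is computed on them as they are; barriers are heights above the separated molecules; the barriers told here are electronic energies, all at B3LYP-D3(BJ)/def2-SVP. From a conductor-like polarizable continuum model of acetonitrile to the SMD (solvation model based on density) continuum model of acetonitrile this step's barrier goes from 16.6 kcal/mol to 15.3 kcal/mol: the change of model shifts the barrier by -1.3 kcal/mol. Among the steps counted for the class, 465 in all, this change of model moves the barrier by -1.1 kcal/mol in the median; -1.3 kcal/mol to -0.8 kcal/mol covers eight of ten steps; this step belongs to those counted and lies at the lower edge of that span. Should a further step of the class come up, its barrier in the conductor-like model of acetonitrile less 1.1 kcal/mol stands for the one in the SMD model of acetonitrile; the margin that goes with the estimate is 0.3 kcal/mol (so far does the span reach from its median); such a margin leaves each model's own error aside. Taking this step as the case, 16.6 kcal/mol less 1.1 kcal/mol is 15.5 kcal/mol, while the SMD model of acetonitrile gives 15.3 kcal/mol, and that leaves 0.2 kcal/mol, inside the margin; with nothing taken off the gap would be 1.3 kcal/mol.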